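In the reactant of `CC(=O)[C:6]([O:7][CH2:1][C:3]#[CH:8])=[CH2:9]>>CC(=O)[C:6](=[O:7])[CH2:9][CH:8]=[C:3]=[CH2:1]`, an acetyl group sits on C6, which also bears the ether oxygen O7 and is double-bonded to the terminal methylene C9. O7 is joined to the methylene C1, and C1 to C3, the inner carbon of a triple bond that ends in C8, which carries one hydrogen. C9-C8 forms and O7-C1 breaks in the same step, while C9-C6 drops to a single bond and C6-O7 rises to a double bond. C1-C3 rises to a double bond as well, and C3 sits between two double bonds in the drawn product. At the transition state the reacting atoms form a ring of six atoms. The step drawn here, read from left to right, is a propargyl Claisen-type [3,3]-sigmatropic rearrangement to an allene.

The forecaster reasoned that a pericyclic shift of this cyclic array should pass through one saddle with no intermediate. The forecaster expected the acetyl group to pull electron density out of the C9-C6 double bond and thereby to lower the barrier. It thought that the new bond to a carbon of the triple bond and the allene in the product would keep the barrier from being low. The forecaster reasoned that O7-C1 should change before C9-C8, since O7 would gain carbonyl character easily and the propargyl fragment would delocalise the departing electron density. The forecaster judged that a strong new ketone carbonyl would make the step exothermic, and that the transition state would be central.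

For the energies along the path, barriers are counted from the minimum at the reactant end of the path; unless something else is named they are given in electronic energy, in the gas phase, at B3LYP-D3(BJ)/def2-SVP. The bond orders are of Wiberg's kind, in the IAO basis. The bonds to watch on the path are C9-C8 and O7-C1. At 2% of the stretch of the path in which the bonds change the electronic energy at B3LYP-D3(BJ)/def2-SVP in the gas phase is 15.2 kcal/mol above the minimum at the reactant end of the path, with C9-C8 at 2.63 Å (bond order 0.05), O7-C1 at 1.46 Å (0.88).

Where does the transition state lie? The transition state lies at 40% of the stretch of the path in which the bonds change. For the height of this saddle, the calculation gives a barrier in electronic energy above the minimum at the reactant end of the path at ωB97M-V/def2-TZVP//B3LYP-D3(BJ)/def2-SVP in the gas phase that comes to 30.1 kcal/mol. The path itself carries a barrier in electronic energy above the minimum at the reactant end of the path at B3LYP-D3(BJ)/def2-SVP in the gas phase that comes to 25.7 kcal/mol. The blind forecast of 28.0 kcal/mol for the barrier in electronic energy above the minimum at the reactant end of the path at B3LYP-D3(BJ)/def2-SVP in the gas phase lies 2.3 kcal/mol over the calculated value. The blind forecast that the transition state would be central does not hold: judged by how far the bond changes have come at the transition state, 36% on average (under 40% early, over 60% late), the transition state is early; the per cent of the stretch says where it lies on the way, which is another measure. The blind forecast that the path would run in one stage holds: the path has a single stage.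

How do C9-C8 and O7-C1 stand at the transition state? C9-C8 is further along than O7-C1 at the transition state. Do the two change together or one after the other? C9-C8 is half changed at 43% of the stretch of the path in which the bonds change, and O7-C1 is half changed at 56% of that stretch. The blind forecast that O7-C1 would change before C9-C8 along the path has the numbers leaning against it: they put C9-C8 ahead, though not by enough on every measure for a firm call.

The same two bonds, C9-C8 and O7-C1, come up once more toward the close of the stretch. At 99% of the stretch of the path in which the bonds change the electronic energy at B3LYP-D3(BJ)/def2-SVP in the gas phase is 6.4 kcal/mol below the minimum at the reactant end of the path, with C9-C8 at 1.56 Å (bond order 0.94), O7-C1 at 2.38 Å (0.05). At 99% of that stretch the path is not yet at its end: the energy there lies 16.1 kcal/mol above the minimum at the product end of the path. The step has a reaction energy in electronic energy between the minima at the two ends of the path at B3LYP-D3(BJ)/def2-SVP in the gas phase that comes to -22.5 kcal/mol.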